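`C[C:4](C(F)(F)F)=[CH2:5].Fc1c(F)c(F)c([C:3](=[O:6])[O:10][OH:9])c(F)c1F`

What does swapping the trifluoromethyl group on C4 for a cyanomethyl group do to this oxygen transfer?

Start with what stays the same. Both reactions use the same peroxy acid, `O=C(OO)c1c(F)c(F)c(F)c(F)c1F`, and in both the alkene carries a methyl group on C4 and has a methylene end, C5. Here is the trifluoromethyl reaction as drawn, with its labels: `C[C:4](C(F)(F)F)=[CH2:5].Fc1c(F)c(F)c([C:3](=[O:6])[O:10][OH:9])c(F)c1F>>C[C@@:4]1(C(F)(F)F)[CH2:5][O:9]1.Fc1c(F)c(F)c([C:3]([OH:6])=[O:10])c(F)c1F`. Read the bonds off it. O9 leaves the peroxy acid and ends up bonded to both alkene carbons, so C5-O9 and C4-O9 form. O9-O10 breaks, O9-H9 breaks, and H9 ends up on O6, so H9-O6 forms. Both reactions leave the acid `O=C(O)c1c(F)c(F)c(F)c(F)c1F`.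

Now the one difference. One alkene is `[CH2:5]=[C:4](C)C(F)(F)F`, the other `[CH2:5]=[C:4](C)CC#N`. The varied group is bonded directly to C4, an atom that gains a bond to O9, and C5 is the neighbour of that atom. In the cyanomethyl member, a methylene carbon lies between C4 and the cyano group. How high is the barrier with each group? And what differs at the transition state, bond by bond?

For the energies, barriers are counted from the separated molecules; unless something else is named they are given in electronic energy, in the gas phase, at ωB97M-V/def2-TZVP//B3LYP-D3(BJ)/def2-SVP. In the calculation, from the trifluoromethyl member to the cyanomethyl member the barrier in electronic energy above the separated molecules at ωB97M-V/def2-TZVP//B3LYP-D3(BJ)/def2-SVP in the gas phase goes down by 3.3 kcal/mol, from 23.7 kcal/mol to 20.4 kcal/mol.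

Now the transition states. By bond order is meant the Wiberg bond order in the IAO basis, by charge the IAO charge, at B3LYP-D3(BJ)/def2-SVP. The group sits on C4. The bond to ask about next is C4-O9. How long is it in each member? C4-O9 at the transition state of the cyanomethyl member, 2.12 Å, is longer than that bond at the transition state of the trifluoromethyl member, 2.08 Å. And its neighbour, C5-O9? C5-O9 at the transition state of the cyanomethyl member, 2.07 Å, is longer than that bond at the transition state of the trifluoromethyl member, 2.02 Å. Within each member, how do the two new bonds compare? C4-O9 at the transition state of the trifluoromethyl member, 2.08 Å, is longer than C5-O9, 2.02 Å, and C4-O9 at the transition state of the cyanomethyl member, 2.12 Å, is longer than C5-O9, 2.07 Å.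

What charge sits on the two alkene carbons? The charge on C4 at the transition state of the trifluoromethyl member, 0.07 e, is more negative than that at the transition state of the cyanomethyl member, 0.14 e, and the charge on C5 at the transition state of the cyanomethyl member, -0.20 e, is more negative than that at the transition state of the trifluoromethyl member, -0.17 e. And the atoms that come from the peroxy acid? The two members are about the same in the H9-O6 distance, the O9-H9 distance, the O9-O10 distance, the charge on O9, the charge on H9, the charge on O10 and the charge on O6, all at the transition state.

How evenly do the bonds change? Set C5-O9 against the transfer of H9: at the transition state of the trifluoromethyl member, C5-O9 is further along than H9-O6, and at the transition state of the cyanomethyl member, C5-O9 is further along than H9-O6. Then O9-O10 against H9-O6: at the transition state of the trifluoromethyl member, H9-O6 is less advanced than O9-O10, and at the transition state of the cyanomethyl member, O9-O10 is further along than H9-O6. Where on the path do these saddle points stand? The transition state is early in both members.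

Where does the step end? In the computed energies of the two sides, the reaction energy in electronic energy between the separate, relaxed molecules of the two sides at ωB97M-V/def2-TZVP//B3LYP-D3(BJ)/def2-SVP in the gas phase for the trifluoromethyl member, -51.2 kcal/mol, is higher than that for the cyanomethyl member, -52.4 kcal/mol. For comparison, the calculation also has it that the barrier in electronic energy above the separated molecules at B3LYP-D3(BJ)/def2-SVP in the gas phase for the cyanomethyl member, 9.7 kcal/mol, is lower than that for the trifluoromethyl member, 12.8 kcal/mol.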